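`Fc1cccc([C@@H:9]2[CH:5]=[CH:6][O:3]2)c1>>Fc1cccc(/[CH:9]=[CH:5]/[CH:6]=[O:3])c1`

`C[Si](C)(C)[C@H:9]1[CH:5]=[CH:6][O:3]1>>C[Si](C)(C)/[CH:9]=[CH:5]/[CH:6]=[O:3]`

Read from left to right, both reactions drawn here are of one class: each is a four-electron ring opening of a 2H-oxete.

The 3-fluorophenyl member and the trimethylsilyl member share one reacting core: a four-membered ring of O3, C6, C5 and C9, with a double bond drawn between C5 and C6 and with O3 joined to C9 by a single bond. C9 is the saturated ring carbon and a stereocentre; it carries one hydrogen and the varied group. In each reaction the O3-C9 bond breaks, and the drawing shows no new connection between atoms, so the ring becomes an open chain running O3, C6, C5, C9. In the same step, O3-C6 rises to a double bond, C5-C9 rises to a double bond, and C6-C5 drops to a single bond. The one group changed stands directly on C9, an atom that loses a bond to O3. In the 3-fluorophenyl member, C9 bears a benzene ring with fluorine at the meta position; in the trimethylsilyl member, it bears a silicon atom with three methyl groups. Each product is an open-chain unsaturated aldehyde: O3 and C6 make up the aldehyde group, and the double bond between C5 and C9, drawn trans, carries the varied group at its C9 end.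

The barriers are given in electronic energy, in the gas phase; no structure is optimised anew for either level: the geometries are those of B3LYP-D3(BJ)/def2-SVP; either member's barrier starts from the reactant at its lowest located minimum; which barrier is the lower is said only for gaps over 1.0 kcal/mol.

The 3-fluorophenyl member's barrier stands at 17.1 kcal/mol and the trimethylsilyl member's at 25.4 kcal/mol at B3LYP-D3(BJ)/def2-SVP: the two lie 8.3 kcal/mol apart, and the 3-fluorophenyl member has the lower barrier.

At ωB97M-V/def2-TZVP, the 3-fluorophenyl member has a barrier of 21.4 kcal/mol and the trimethylsilyl member one of 28.3 kcal/mol; between the two lies a gap of 6.9 kcal/mol, the 3-fluorophenyl member being the lower.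

The barriers move by +4.3 kcal/mol for the 3-fluorophenyl member and by +2.9 kcal/mol for the trimethylsilyl member between B3LYP-D3(BJ)/def2-SVP and ωB97M-V/def2-TZVP; the trimethylsilyl member's barrier less the 3-fluorophenyl member's makes a gap of +8.3 kcal/mol before the change and of +6.9 kcal/mol after, a move of 1.4 kcal/mol.

Taking the counted pairs of the class together, 367 pairs of 263 reactions, barriers move by 3.5 kcal/mol in the median, gaps by 0.3 kcal/mol, each taken without its sign; in eight of ten pairs the gap moves by 1.5 kcal/mol at most; of the 295 pairs whose gap is called at B3LYP-D3(BJ)/def2-SVP, the order at ωB97M-V/def2-TZVP is the same in 278, the reverse in none and too close to call in 17; this pair is one of those counted.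

When a further pair of the class is taken up, take the gap at B3LYP-D3(BJ)/def2-SVP as the estimate of the gap at ωB97M-V/def2-TZVP, usually to within 1.5 kcal/mol; the barriers themselves move at least twice as far: 3.5 kcal/mol in the median against 0.3 kcal/mol; how true either level is lies outside these numbers.

Here the gap moves by 1.4 kcal/mol, which is within the allowance of 1.5 kcal/mol; the order of the two holds, with the 3-fluorophenyl member the lower at B3LYP-D3(BJ)/def2-SVP as at ωB97M-V/def2-TZVP.

How often such an estimate holds was counted on some computed cases of the class; for further cases it may hold less often.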